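In `CN(C)c1ccc([C:7](/[CH:3]=[CH:8]\[CH:2]=[CH2:4])=[O:5])cc1>>CN(C)c1ccc([C:7]2=[CH:3][CH:8]=[CH:2][CH2:4][O:5]2)cc1` I have to make one bond, C4-O5. No pair of bonded atoms comes apart in the drawing. C7-O5 drops to a single bond. C3-C7 rises to a double bond. C8-C3 drops to a single bond. C2-C8 rises to a double bond. C4-C2 drops to a single bond.

I trace the chain. O5 is the carbonyl oxygen on C7. C7 also carries the benzene ring with its dimethylamino group, and the chain runs on through C3, C8 and C2 to C4, a methylene end. C4 bonds to O5, so a ring closes. I count its atoms: O5, C7, C3, C8, C2, C4. That makes six. The step drawn here, read from left to right, is a 6 pi electrocyclic ring closure.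

That settles the bookkeeping, so I turn to the energies. The saddle point and the minima on both sides were optimised at B3LYP-D3(BJ)/def2-SVP. Every other level here is a single point on those geometries. How high is the barrier at each level? What reaction energy goes with each? How far does each barrier stand from the one at the geometry's own level?

Unless the sentence names something else, read every energy as electronic energy at B3LYP-D3(BJ)/def2-SVP in the gas phase and every barrier as measured from the reactant at its lowest located minimum. I start with the geometry's own level, where the calculation gives a 22.1 kcal/mol barrier in electronic energy above the reactant at its lowest located minimum at B3LYP-D3(BJ)/def2-SVP in the gas phase. Next I keep the same functional and change only the basis set. This single point brings a 22.3 kcal/mol barrier in electronic energy above the reactant at its lowest located minimum at B3LYP-D3(BJ)/def2-TZVP//B3LYP-D3(BJ)/def2-SVP in the gas phase. Now I swap the functional and keep that basis set. Here I write down a 23.9 kcal/mol barrier in electronic energy above the reactant at its lowest located minimum at M06-2X/def2-TZVP//B3LYP-D3(BJ)/def2-SVP in the gas phase.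

Now the two ends of the path, open chain against closed ring. I take the levels in the same order. The optimised minima yield a reaction energy that comes to 0.9 kcal/mol in electronic energy between the reactant and the product, each at its lowest located minimum at B3LYP-D3(BJ)/def2-SVP in the gas phase. The change of basis set brings a reaction energy that comes to 3.0 kcal/mol in electronic energy between the reactant and the product, each at its lowest located minimum at B3LYP-D3(BJ)/def2-TZVP//B3LYP-D3(BJ)/def2-SVP in the gas phase. The change of functional brings a reaction energy that comes to -2.6 kcal/mol in electronic energy between the reactant and the product, each at its lowest located minimum at M06-2X/def2-TZVP//B3LYP-D3(BJ)/def2-SVP in the gas phase.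

Back to the saddle point. I set each barrier beside the one at the geometry's own level, and I begin with the change of basis set. Set against B3LYP-D3(BJ)/def2-SVP, B3LYP-D3(BJ)/def2-TZVP//B3LYP-D3(BJ)/def2-SVP moves the barrier, counted from the reactant at its lowest located minimum, by 0.2 kcal/mol: the two values count as about the same; both barriers are in electronic energy in the gas phase. I finish with the change of functional. Set against B3LYP-D3(BJ)/def2-SVP, M06-2X/def2-TZVP//B3LYP-D3(BJ)/def2-SVP raises the barrier, counted from the reactant at its lowest located minimum, by 1.8 kcal/mol; both barriers are in electronic energy in the gas phase.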